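The 4-nitrophenyl member: `C[C@@H:6](c1ccc([N+](=O)[O-])cc1)[CH2:2][O:9][CH:3]=[O:4]>>C[C:6](c1ccc([N+](=O)[O-])cc1)=[CH2:2].[O:9]=[CH:3][OH:4]`

The methoxymethyl member: `COC[C@@H:6](C)[CH2:2][O:9][CH:3]=[O:4]>>COC[C:6](C)=[CH2:2].[O:9]=[CH:3][OH:4]`

Taken from left to right as drawn, each of the two reactions is an ester pyrolysis (syn elimination of an acid from a carboxylic or carbonic ester).

One group separates the two reactions: the group on C6, which is a 4-nitrophenyl ring in the 4-nitrophenyl member and a methoxymethyl chain in the methoxymethyl member. On the left-hand side of each reaction stands one molecule, a formate ester. Its C6 carries H6 and is bonded to the methylene carbon C2; C2 carries O9, and O9 is joined to the formyl carbon C3, which has O4 as its double-bonded oxygen. On the right-hand side of each reaction stand two molecules: an alkene with C6 and C2 as its double-bonded carbons, and formic acid, the same molecule in both members. New on the right-hand side is H6-O4. Gone are H6-C6 and C2-O9. C6-C2 rises to a double bond, O9-C3 rises to a double bond, and C3-O4 drops to a single bond. The changed group stands directly on C6 on both sides of both reactions, and C6 is an atom whose bonds change. In the 4-nitrophenyl member C6 holds a ring carbon, and the nitro group stands at the opposite end of the ring. In the methoxymethyl member C6 holds a methylene carbon, the ether oxygen is one atom further off, and its methyl group is beyond that.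

For both members the reaction energy is taken between the separate, relaxed molecules of the two sides, right-hand side less left-hand side; reactants and products keep the structures optimised at B3LYP-D3(BJ)/def2-SVP, at whichever level their energy is computed; two reaction energies within 1.0 kcal/mol of each other are too close to call; otherwise the more negative one is named as the lower; only the level changes; the reaction energies stay electronic and in the gas phase. The reaction energies at B3LYP-D3(BJ)/def2-SVP are 16.4 kcal/mol (the 4-nitrophenyl member) and 19.9 kcal/mol (the methoxymethyl member), so that the 4-nitrophenyl member lies 3.5 kcal/mol lower. At B3LYP-D3(BJ)/def2-TZVP the reaction energy of the 4-nitrophenyl member is 11.4 kcal/mol and that of the methoxymethyl member 13.2 kcal/mol: a difference of 1.8 kcal/mol, and the 4-nitrophenyl member lies lower. Subtracting the 4-nitrophenyl member's reaction energy from the methoxymethyl member's gives the energy of a formal exchange: the methoxymethyl member's reaction forwards, the 4-nitrophenyl member's backwards. The step from B3LYP-D3(BJ)/def2-SVP to B3LYP-D3(BJ)/def2-TZVP changes the reaction energy of the 4-nitrophenyl member by -5.0 kcal/mol and that of the methoxymethyl member by -6.7 kcal/mol; that takes the difference from +3.5 kcal/mol to +1.8 kcal/mol: a change of 1.7 kcal/mol. In this class, where 204 pairs of 220 reactions are counted, a pair's difference changes by a median of 0.5 kcal/mol, against 5.1 kcal/mol for a reaction energy alone, both as sizes; in eight pairs out of ten the change is 0.9 kcal/mol or less; a lower member can be named at B3LYP-D3(BJ)/def2-SVP in 128 pairs: at B3LYP-D3(BJ)/def2-TZVP the same member is lower in 114, the other in none, and the call is too close in 14; this pair is one of the pairs counted for the class. Given a further pair from this class, carry the difference at B3LYP-D3(BJ)/def2-SVP over unchanged; eight times out of ten the difference at B3LYP-D3(BJ)/def2-TZVP lies within 0.9 kcal/mol of that; the ranking is kept in 114 of 128 ranked pairs; one reaction energy alone shifts by 5.1 kcal/mol in the median, at least double the 0.5 kcal/mol of a difference; what is measured is the change of level, not the error of either level. This pair's own difference changes by 1.7 kcal/mol between the two settings, outside the rule's 0.9 kcal/mol; at B3LYP-D3(BJ)/def2-SVP as at B3LYP-D3(BJ)/def2-TZVP, the lower reaction energy belongs to the 4-nitrophenyl member.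

How often such an estimate holds was counted on some computed cases of the class; for further cases it may hold less often.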